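`CC[C:5]([CH:4]=[CH2:3])=[CH2:6].N#C[C:2]#[CH:9]`

Start with what is drawn, and look at the atoms that will react. C5 carries an ethyl group and sits between C4 and C6. C2 carries a cyano group, and its neighbour C9 bears one hydrogen. C3 and C6 are methylene ends with no substituent. Here is the step as drawn: `CC[C:5]([CH:4]=[CH2:3])=[CH2:6].N#C[C:2]#[CH:9]>>CC[C:5]1=[CH:4][CH2:3][C:2](C#N)=[CH:9][CH2:6]1`. The step drawn here, read from left to right, is a Diels-Alder reaction with an alkyne as the dienophile.

Which bonds must change? The two new bonds are C3-C2 and C6-C9, and they close a ring of six carbon atoms. C4-C5 rises to a double bond, C3-C4 and C5-C6 drop to single bonds, and C2-C9 drops to a double bond.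

What can you reason from the structures alone? The forecaster reasoned that the ethyl group on C5 would raise the reactivity of the diene. It reasoned that the cyano group on C2 would make the transition state easier to reach. The forecaster thought that an alkyne would be somewhat less reactive than an alkene, and that the barrier should sit a bit above the alkene case. The forecaster expected a strongly exothermic step, and it reasoned that trading the linear triple bond for a trigonal ring alkene should release extra energy.

So how high is the barrier? The level is ωB97M-V/def2-TZVP//B3LYP-D3(BJ)/def2-SVP in the gas phase, the energies are given in electronic energy and a barrier is counted from the separated molecules, unless something else is named. For this saddle point the calculation gives a 19.2 kcal/mol barrier in electronic energy above the separated molecules at ωB97M-V/def2-TZVP//B3LYP-D3(BJ)/def2-SVP in the gas phase. The blind forecast of 21.0 kcal/mol for the barrier in electronic energy above the separated molecules at ωB97M-V/def2-TZVP//B3LYP-D3(BJ)/def2-SVP in the gas phase was 1.8 kcal/mol too high, which counts as a hit.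

Now you can walk through the kinds of energy. The first correction gives a 20.1 kcal/mol barrier in electronic energy with zero-point energy above the separated molecules at ωB97M-V/def2-TZVP//B3LYP-D3(BJ)/def2-SVP in the gas phase. Next comes a 19.4 kcal/mol barrier in enthalpy above the separated molecules at ωB97M-V/def2-TZVP//B3LYP-D3(BJ)/def2-SVP in the gas phase.

The free energy of activation is the difference in free energy between the saddle point and the starting molecules, with enthalpy and entropy both counted at a given temperature and standard state.

Here you meet a 30.7 kcal/mol barrier in free energy (harmonic, 1 atm) above the separated molecules at ωB97M-V/def2-TZVP//B3LYP-D3(BJ)/def2-SVP in the gas phase. A new treatment of the low modes yields a 31.4 kcal/mol barrier in free energy (low modes after Grimme, 1 atm) above the separated molecules at ωB97M-V/def2-TZVP//B3LYP-D3(BJ)/def2-SVP in the gas phase. Switch the standard state and you read a 28.8 kcal/mol barrier in free energy (harmonic, 1 M) above the separated molecules at ωB97M-V/def2-TZVP//B3LYP-D3(BJ)/def2-SVP in the gas phase. The same switch with the Grimme treatment leaves a 29.5 kcal/mol barrier in free energy (low modes after Grimme, 1 M) above the separated molecules at ωB97M-V/def2-TZVP//B3LYP-D3(BJ)/def2-SVP in the gas phase.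

From where do you count? So far the zero has been the pair of molecules far apart. Move the zero and you have a 19.9 kcal/mol barrier in electronic energy above the complex of the two partners at ωB97M-V/def2-TZVP//B3LYP-D3(BJ)/def2-SVP in the gas phase. The free-energy count from that same zero brings a 22.4 kcal/mol barrier in free energy (low modes after Grimme, 1 M) above the complex of the two partners at ωB97M-V/def2-TZVP//B3LYP-D3(BJ)/def2-SVP in the gas phase.

Where does the step lead? The step has a reaction energy that comes to -68.2 kcal/mol in electronic energy between the minima at the two ends of the path at ωB97M-V/def2-TZVP//B3LYP-D3(BJ)/def2-SVP in the gas phase. The path shows a reaction energy that comes to -67.8 kcal/mol in electronic energy between the minima at the two ends of the path at B3LYP-D3(BJ)/def2-SVP in the gas phase. The calculation adds a reaction energy that comes to -69.2 kcal/mol in electronic energy between the separate, relaxed molecules of the two sides at ωB97M-V/def2-TZVP//B3LYP-D3(BJ)/def2-SVP in the gas phase. The blind forecast of -56.0 kcal/mol for the reaction energy in electronic energy between the separate, relaxed molecules of the two sides at ωB97M-V/def2-TZVP//B3LYP-D3(BJ)/def2-SVP in the gas phase was 13.2 kcal/mol too high.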